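Question: cyclopentadiene and nitroethylene can add to each other by an exo and by an endo path; which of the two has the lower computed barrier, and by how much?

Start from the structures as drawn. The diene is `C1[CH:5]=[CH:3][CH:7]=[CH:2]1`, a ring of five carbons in which C2 and C5 each sit next to the one methylene carbon, while C7 and C3 are the inner carbons of the diene unit. The other molecule is `O=[N+]([O-])[CH:4]=[CH2:6]`. Here C4 carries the nitro group, and C6 is a methylene end with nothing but hydrogens on it. The whole change on the exo path is `C1[CH:5]=[CH:3][CH:7]=[CH:2]1.O=[N+]([O-])[CH:4]=[CH2:6]>>O=[N+]([O-])[C@@H:4]1[C@@H:2]2C[C@@H:5]([CH:3]=[CH:7]2)[CH2:6]1`. Two bonds form, C5-C6 and C2-C4. C5-C3 drops to a single bond, C7-C2 drops to a single bond, C6-C4 drops to a single bond, and C3-C7 rises to a double bond. In both paths the reacting atoms form a ring of six atoms at the transition state. This list of bonds holds for both paths. The exo path ends in `O=[N+]([O-])[C@H:4]1[CH2:6][C@@H:5]2[CH:3]=[CH:7][C@H:2]1C2`, the endo path in `O=[N+]([O-])[C@@H:4]1[CH2:6][C@@H:5]2[CH:3]=[CH:7][C@H:2]1C2`. The two products differ in the configuration at C4, the carbon that bears the nitro group.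

From the structures alone, the forecaster reasoned that the nitro group would interact with C3 and C7 in the endo arrangement and would give some stabilisation there. It reasoned that attraction between the nitro oxygens and the diene framework would add to this. The forecaster judged that the nitro group is compact and that repulsion in the endo arrangement should stay small, while the exo arrangement would bring the group near the methylene bridge at some cost. The forecaster expected that the endo path would have the lower barrier. It thought that the margin would be small, since overlap through a nitrogen should count for less than overlap through a carbonyl carbon.

For the energies, unless something else is named, an energy here is an electronic energy at ωB97M-V/def2-TZVP on geometries from B3LYP-D3(BJ)/def2-SVP in the gas phase, and a barrier is counted from the separated molecules. On the question of which path, the blind forecast that the endo path would have the lower barrier holds: the barrier in electronic energy above the separated molecules at ωB97M-V/def2-TZVP//B3LYP-D3(BJ)/def2-SVP in the gas phase on the exo path, 11.7 kcal/mol, is higher than that on the endo path, 10.0 kcal/mol. The blind forecast of 1.5 kcal/mol for the gap by which the endo path would lie below the other, both barriers taken in electronic energy above the separated molecules at ωB97M-V/def2-TZVP//B3LYP-D3(BJ)/def2-SVP in the gas phase, came out 0.2 kcal/mol too small, which counts as a hit.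

Now the geometry of each saddle point. In the optimised structure, C5-C6 at the exo transition state, 2.10 Å, is shorter than C2-C4, 2.39 Å. Turning to the other path, C2-C4 at the endo transition state, 2.41 Å, is longer than C5-C6, 2.09 Å. For what comes next, bond orders are Wiberg bond orders in the IAO basis, at B3LYP-D3(BJ)/def2-SVP. By that measure, at the exo transition state, C5-C6 is further along than C2-C4, and at the endo transition state, C5-C6 is further along than C2-C4. Set side by side, the two paths are about the same in the C5-C6 distance, the C2-C4 distance, the share of its change in bond order that C5-C6 has made and the share of its change in bond order that C2-C4 has made, all at the transition state. As to the place of the saddle points along the way, the transition state is early in both paths. For the products, the reaction energy in electronic energy between the separate, relaxed molecules of the two sides at ωB97M-V/def2-TZVP//B3LYP-D3(BJ)/def2-SVP in the gas phase on the exo path, -34.3 kcal/mol, and that on the endo path, -33.9 kcal/mol, are about the same.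

The answer: the barrier in electronic energy above the separated molecules at ωB97M-V/def2-TZVP//B3LYP-D3(BJ)/def2-SVP in the gas phase of the endo path lies 1.7 kcal/mol below that of the exo path, and the endo path is favoured over the exo path, of the paths computed.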